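`CS(=O)(=O)[C:8]([CH:2]=[CH2:4])=[CH2:3].N#C/[CH:6]=[CH:7]/C#N`

Look at the ring of six atoms in which every bond change of this step takes place: C8, C2, C4, C6, C7 and C3. The diene `[CH2:4]=[CH:2][C:8](=[CH2:3])S(C)(=O)=O` brings four of them, and its methylsulfonyl group stands on C8. The alkene `N#C/[CH:6]=[CH:7]/C#N` brings C6 and C7, each bearing a cyano group. What must happen to reach `CS(=O)(=O)[C:8]1=[CH:2][CH2:4][C@@H:6](C#N)[C@H:7](C#N)[CH2:3]1`? C4-C6 forms and C3-C7 forms. C2-C8 rises to a double bond. C4-C2 drops to a single bond, C8-C3 drops to a single bond, and C6-C7 drops to a single bond. The product as drawn is a cyclohexene with the two cyano groups on neighbouring carbons.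

Now you ask: how high is the barrier? That question has several answers for one and the same saddle point, and each needs its convention. Here is ours: barriers are counted from the separated molecules; unless something else is named they are given in electronic energy, in the gas phase, at ωB97M-V/def2-TZVP//B3LYP-D3(BJ)/def2-SVP. With that settled, the calculation finds a barrier of 15.2 kcal/mol in electronic energy above the separated molecules at ωB97M-V/def2-TZVP//B3LYP-D3(BJ)/def2-SVP in the gas phase.

What happens when you change the kind of energy? Take it one rung at a time. Zero-point energy comes next, and you get a barrier of 16.7 kcal/mol in electronic energy with zero-point energy above the separated molecules at ωB97M-V/def2-TZVP//B3LYP-D3(BJ)/def2-SVP in the gas phase. Then the enthalpy: going from electronic energy to enthalpy at B3LYP-D3(BJ)/def2-SVP in the gas phase moves the barrier, counted from the separated molecules, by 0.8 kcal/mol, which counts as about the same. The free energy is the next rung, where going from electronic energy to free energy (harmonic, 1 atm) at B3LYP-D3(BJ)/def2-SVP in the gas phase raises the barrier, counted from the separated molecules, by 14.3 kcal/mol. On the reference level this comes out as a barrier of 29.4 kcal/mol in free energy (harmonic, 1 atm) above the separated molecules at ωB97M-V/def2-TZVP//B3LYP-D3(BJ)/def2-SVP in the gas phase.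

Which vibrations deserve a second look? The soft ones. In the treatment after Grimme, the entropy of each vibration is placed between that of a harmonic oscillator and that of a free rotor, moving toward the rotor as the vibration gets softer, while zero-point energy and enthalpy stay harmonic. Treated this way, the same saddle point carries a barrier of 30.2 kcal/mol in free energy (low modes after Grimme, 1 atm) above the separated molecules at ωB97M-V/def2-TZVP//B3LYP-D3(BJ)/def2-SVP in the gas phase.

And the standard state? With the Grimme treatment kept, the computed value is a barrier of 28.3 kcal/mol in free energy (low modes after Grimme, 1 M) above the separated molecules at ωB97M-V/def2-TZVP//B3LYP-D3(BJ)/def2-SVP in the gas phase.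

Now keep the geometries and change the level of theory instead. Side by side, on the geometries optimised at B3LYP-D3(BJ)/def2-SVP, the saddle point's and those of the minima on both sides, the barrier in electronic energy above the separated molecules in the gas phase comes to 9.6 kcal/mol at B3LYP-D3(BJ)/def2-SVP, 12.8 kcal/mol at M06-2X/6-311+G(d,p), 14.7 kcal/mol at M06-2X/def2-TZVP, 14.5 kcal/mol at ωB97X-D/6-311+G(d,p) and 15.2 kcal/mol at ωB97M-V/def2-TZVP. You can also read each against the geometry's own level. For one functional, set against B3LYP-D3(BJ)/def2-SVP, M06-2X/6-311+G(d,p)//B3LYP-D3(BJ)/def2-SVP raises the barrier, counted from the separated molecules, by 3.2 kcal/mol, both in electronic energy in the gas phase. With its other basis, set against B3LYP-D3(BJ)/def2-SVP, M06-2X/def2-TZVP//B3LYP-D3(BJ)/def2-SVP raises the barrier, counted from the separated molecules, by 5.1 kcal/mol, both in electronic energy in the gas phase. For the remaining one, set against B3LYP-D3(BJ)/def2-SVP, ωB97X-D/6-311+G(d,p)//B3LYP-D3(BJ)/def2-SVP raises the barrier, counted from the separated molecules, by 4.9 kcal/mol, both in electronic energy in the gas phase.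

Return at the end to the harmonic free energy in the other standard state, where this step has a barrier of 27.5 kcal/mol in free energy (harmonic, 1 M) above the separated molecules at ωB97M-V/def2-TZVP//B3LYP-D3(BJ)/def2-SVP in the gas phase.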